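Start with what sits on the reacting atoms, as drawn: `C[N:3]=[N+:1]=[N-:7].C[C:5]#[C:9]c1ccc(C#N)cc1>>C[n:3]1[n:1][n:7][c:9](-c2ccc(C#N)cc2)[c:5]1C`. As drawn, from left to right, this step is a 1,3-dipolar cycloaddition of an azide to an alkyne. The azide is methyl azide, a chain of three nitrogens. N3 carries the methyl group and is bonded to the middle nitrogen N1, which has a formal positive charge. N1 is bonded in turn to the end nitrogen N7, which has a formal negative charge and carries no group. N3-N1 and N1-N7 are both drawn as double bonds. The alkyne has two different ends, joined by the triple bond C5-C9. C5 carries a methyl group. C9 carries a benzene ring, and that ring has a cyano group on the carbon opposite the point of attachment. Neither alkyne carbon has a hydrogen on it. The labels pair the ends of the azide with the ends of the alkyne: the methyl-bearing nitrogen N3 meets the methyl-bearing carbon C5, and the bare end nitrogen N7 meets the ring-bearing carbon C9. Two bonds form, N3-C5 and N7-C9. No formal charge remains in the drawing of the product. What is new in it is a five-membered triazole ring, closed by those two bonds, with methyl groups on the neighbours N3 and C5 and the benzene ring on C9, beside N7. Counted from the complex of the two partners: electronic energies, gas phase, geometries from B3LYP-D3(BJ)/def2-SVP throughout. The barrier of this step: 22.3 kcal/mol at B3LYP-D3(BJ)/def2-SVP; 25.8 kcal/mol at ωB97M-V/def2-TZVP; the move, +3.5 kcal/mol. In its class the 93 steps computed alike have a median move of +3.9 kcal/mol; the middle eight tenths reach from +3.0 kcal/mol to +5.0 kcal/mol: this step lies inside that span. Take what B3LYP-D3(BJ)/def2-SVP gives for the barrier of a next step computed alike, add the class's median, and the result estimates the ωB97M-V/def2-TZVP barrier within an allowance of 1.1 kcal/mol: among the steps counted the allowance covered eight of ten or more. If nothing is added, this step's barrier at B3LYP-D3(BJ)/def2-SVP is 3.5 kcal/mol off the one at ωB97M-V/def2-TZVP; after the median is added the sum, 26.2 kcal/mol, stands 0.4 kcal/mol away, within the allowance. This step is one of the 93 steps counted.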